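Start with the groups around the reacting atoms in `C/[N+:3]([CH2-:4])=[CH:6]/C#N.CC(=O)[C:8](C)=[CH2:5]>>CC(=O)[C@:8]1(C)[C@H:6](C#N)[N:3](C)[CH2:4][CH2:5]1`. As drawn, from left to right, this step is a 1,3-dipolar cycloaddition of an azomethine ylide to an alkene.

In the ylide, N3 carries a formal positive charge and a methyl group, and it stands between two carbons. C4 is a methylene end with a formal negative charge, joined to N3 by a single bond as drawn. C6 is joined to N3 by the double bond and carries one hydrogen and a cyano group. The alkene is a methyl ketone with its carbon-carbon double bond attached at the carbonyl carbon. That double bond runs between C5 and C8. C5 is a methylene end with two hydrogens. C8 carries a methyl group and the acetyl group and has no hydrogen.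

Two bonds form in this step. C6-C8 forms between the carbon with the cyano group and the carbon with the acetyl group. C4-C5 forms between the two methylene ends. C8-C5 drops to a single bond. The carbon-nitrogen double bond of the ylide is a single bond in the product, and the formal charges are gone.

The product is a pyrrolidine, a five-membered ring with one nitrogen, which still bears its methyl group. One ring carbon now bears a hydrogen and the cyano group, its neighbour bears the methyl and acetyl groups, and both are stereocentres. The other two ring carbons are methylenes, side by side. The transition state in the calculation has the exo shape, with the acetyl carbonyl group s-trans to the reacting C8-C5 double bond.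

Counted from the complex of the two partners: electronic energies, gas phase, geometries from B3LYP-D3(BJ)/def2-SVP throughout. From the separated molecules this step's barrier at B3LYP/def2-SVP reads 8.9 kcal/mol; they first bind to a complex 2.8 kcal/mol below them, and from that complex the barriers here are counted. Keep basis-set superposition in mind: with a double-zeta basis, partners that sit close use each other's basis functions, so the complex and the saddle point both come out a few kcal/mol too low relative to the separated molecules. -2.4 kcal/mol: by so much this step's barrier moves from B3LYP/def2-SVP, 11.7 kcal/mol, to B3LYP-D3(BJ)/def2-SVP, 9.3 kcal/mol. The 308 steps of its class computed alike show -2.1 kcal/mol in the median for that change, eight of ten between -3.2 kcal/mol and -1.3 kcal/mol: this step lies inside that span. The barrier at B3LYP/def2-SVP with the class's median added came within 1.1 kcal/mol of the barrier at B3LYP-D3(BJ)/def2-SVP in eight of ten or more of these steps: allow for as much on a next step of the class. For this step the sum is 9.6 kcal/mol and the barrier at B3LYP-D3(BJ)/def2-SVP 9.3 kcal/mol: 0.3 kcal/mol apart, within the allowance; without the median added the miss is 2.4 kcal/mol; this step is itself among the 308 steps counted.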